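In `C[C:5]([O:8][C@@H:1](c1ccc(C#N)cc1)[CH:4]=[CH2:6])=[NH:7]>>C[C:5](=[O:8])[NH:7][CH2:6]/[CH:4]=[CH:1]/c1ccc(C#N)cc1`, C1 carries O8, a benzene ring with a para cyano group, and the vinyl unit C4-C6. O8 is bonded to C5, which also bears a methyl group and the doubly bonded N7 with its hydrogen. In the drawn change, N7-C6 forms and O8-C1 breaks. C5-O8 rises to a double bond, N7-C5 drops to a single bond, C1-C4 rises to a double bond and C4-C6 drops to a single bond. The step drawn here, read from left to right, is a [3,3]-sigmatropic rearrangement of an allylic imidate to an amide (the Overman type). The reacting atoms form a ring of six atoms, chair in shape at the saddle point.

The forecaster reasoned that the ring would stabilise positive charge building on C1 as O8 departs. The cyano group was expected to blunt that help, but the forecaster judged that the barrier should still lie below that of a simple alkyl-substituted imidate. N7 was thought to be a good nucleophile toward the terminal C6. The forecaster concluded that the step should be thermally accessible but not facile. For the overall energy change, the forecaster reasoned that the exchange of bonds around C5 should be favourable. The product would trade a carbon-nitrogen double bond and a carbon-oxygen single bond for a carbon-oxygen double bond and a carbon-nitrogen single bond. The new alkene was expected to be conjugated with the ring, while the reactant alkene would stay isolated.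

What follows is electronic energy at ωB97M-V/def2-TZVP on geometries from B3LYP-D3(BJ)/def2-SVP in the gas phase, with each barrier counted from the reactant at its lowest located minimum, wherever nothing else is named. The calculation arrives at a barrier of 40.0 kcal/mol above the reactant at its lowest located minimum, in electronic energy at ωB97M-V/def2-TZVP//B3LYP-D3(BJ)/def2-SVP in the gas phase. The blind forecast of 26.0 kcal/mol for the barrier in electronic energy above the reactant at its lowest located minimum at ωB97M-V/def2-TZVP//B3LYP-D3(BJ)/def2-SVP in the gas phase was 14.0 kcal/mol too low.

The same saddle point carries other numbers, depending on the kind of energy. Moving on from the bare electronic energy, the next kind brings a barrier of 38.6 kcal/mol above the reactant at its lowest located minimum, in electronic energy with zero-point energy at ωB97M-V/def2-TZVP//B3LYP-D3(BJ)/def2-SVP in the gas phase. Next comes a barrier of 38.3 kcal/mol above the reactant at its lowest located minimum, in enthalpy at ωB97M-V/def2-TZVP//B3LYP-D3(BJ)/def2-SVP in the gas phase. The free energy of activation is the free-energy difference between the transition state and the reactant, and it is the quantity that enters the rate constant. The harmonic treatment yields a barrier of 39.3 kcal/mol above the reactant at its lowest located minimum, in free energy (harmonic, 1 atm) at ωB97M-V/def2-TZVP//B3LYP-D3(BJ)/def2-SVP in the gas phase. Separate handling of the low modes yields a barrier of 39.1 kcal/mol above the reactant at its lowest located minimum, in free energy (low modes after Grimme, 1 atm) at ωB97M-V/def2-TZVP//B3LYP-D3(BJ)/def2-SVP in the gas phase. The change of standard state comes with a barrier of 39.1 kcal/mol above the reactant at its lowest located minimum, in free energy (low modes after Grimme, 1 M) at ωB97M-V/def2-TZVP//B3LYP-D3(BJ)/def2-SVP in the gas phase.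

The count can also begin elsewhere, and that starting point yields a barrier of 31.7 kcal/mol above the minimum at the reactant end of the path, in electronic energy at ωB97M-V/def2-TZVP//B3LYP-D3(BJ)/def2-SVP in the gas phase.

The step ends at the amide. The path has a -26.1 kcal/mol reaction energy between the minima at the two ends of the path, in electronic energy at ωB97M-V/def2-TZVP//B3LYP-D3(BJ)/def2-SVP in the gas phase. It also has a -30.4 kcal/mol reaction energy between the minima at the two ends of the path, in electronic energy at B3LYP-D3(BJ)/def2-SVP in the gas phase. The step has a -17.7 kcal/mol reaction energy between the reactant and the product, each at its lowest located minimum, in electronic energy at ωB97M-V/def2-TZVP//B3LYP-D3(BJ)/def2-SVP in the gas phase. The blind forecast of -18.0 kcal/mol for the reaction energy in electronic energy between the reactant and the product, each at its lowest located minimum at ωB97M-V/def2-TZVP//B3LYP-D3(BJ)/def2-SVP in the gas phase was 0.3 kcal/mol too low, which counts as a hit.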